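In `c1ccc([CH:8]=[N+:1]=[N-:7])cc1.C/[CH:3]=[CH:5]\C=O>>C[C@@H:3]1[N:7]=[N:1][C@H:8](c2ccccc2)[C@@H:5]1C=O`, C8 carries a phenyl ring and one hydrogen and is bonded to N1, which bears the formal positive charge; N1 is in turn bonded to the terminal N7, which bears the formal negative charge. On the other partner, C3 carries a methyl group and C5 carries an aldehyde group, with C3 and C5 joined by a double bond. The step drawn here, read from left to right, is a 1,3-dipolar cycloaddition of a diazo compound to an alkene. Two bonds form, C8-C5 and N7-C3, and a ring of five atoms closes in the product: C3, N7, N1, C8 and C5. As drawn, C8-N1 drops to a single bond, and C5-C3 drops to a single bond. At the saddle point the reacting atoms form a ring of five atoms, and the carbonyl group on C5 is s-trans.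

The saddle point and the minima on both sides were optimised at B3LYP-D3(BJ)/def2-SVP, and each of the other levels is a single point on those geometries. How high is the barrier to this step? How far does that number differ from level to level? The level is B3LYP-D3(BJ)/def2-SVP in the gas phase and the energies are given in electronic energy, unless something else is named; a barrier is counted from the separated molecules.

The shifts come before the barriers, and the opening one is this: set against B3LYP-D3(BJ)/def2-SVP, B3LYP/6-31G(d)//B3LYP-D3(BJ)/def2-SVP raises the barrier, counted from the separated molecules, by 7.7 kcal/mol, both in electronic energy in the gas phase. The next two levels differ in the basis set alone. For the one, set against B3LYP-D3(BJ)/def2-SVP, M06-2X/6-311+G(d,p)//B3LYP-D3(BJ)/def2-SVP raises the barrier, counted from the separated molecules, by 1.4 kcal/mol, both in electronic energy in the gas phase. For the other, set against B3LYP-D3(BJ)/def2-SVP, M06-2X/6-31G(d)//B3LYP-D3(BJ)/def2-SVP moves the barrier, counted from the separated molecules, by 0.9 kcal/mol, which counts as about the same, both in electronic energy in the gas phase. The last two levels share a basis set. Here, set against B3LYP-D3(BJ)/def2-SVP, ωB97M-V/def2-TZVP//B3LYP-D3(BJ)/def2-SVP raises the barrier, counted from the separated molecules, by 2.6 kcal/mol, both in electronic energy in the gas phase. Finally, set against B3LYP-D3(BJ)/def2-SVP, ωB97X-D/def2-TZVP//B3LYP-D3(BJ)/def2-SVP raises the barrier, counted from the separated molecules, by 5.0 kcal/mol, both in electronic energy in the gas phase.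

What, then, are the barriers themselves? On the geometries optimised at B3LYP-D3(BJ)/def2-SVP, the saddle point's and those of the minima on both sides, the barrier in electronic energy above the separated molecules in the gas phase comes to 10.0 kcal/mol at B3LYP-D3(BJ)/def2-SVP, 17.7 kcal/mol at B3LYP/6-31G(d), 11.4 kcal/mol at M06-2X/6-311+G(d,p), 10.9 kcal/mol at M06-2X/6-31G(d), 12.6 kcal/mol at ωB97M-V/def2-TZVP and 15.0 kcal/mol at ωB97X-D/def2-TZVP.

How much energy separates the two sides of the step? The geometry's own level assigns it a reaction energy of -24.6 kcal/mol at B3LYP-D3(BJ)/def2-SVP in the gas phase, in electronic energy, between the separate, relaxed molecules of the two sides. Next in the same order stands a reaction energy of -19.4 kcal/mol at B3LYP/6-31G(d)//B3LYP-D3(BJ)/def2-SVP in the gas phase, in electronic energy, between the separate, relaxed molecules of the two sides. The following pair of levels brings a reaction energy of -32.9 kcal/mol at M06-2X/6-311+G(d,p)//B3LYP-D3(BJ)/def2-SVP in the gas phase, in electronic energy, between the separate, relaxed molecules of the two sides, and then a reaction energy of -35.3 kcal/mol at M06-2X/6-31G(d)//B3LYP-D3(BJ)/def2-SVP in the gas phase, in electronic energy, between the separate, relaxed molecules of the two sides. The closing pair brings a reaction energy of -33.7 kcal/mol at ωB97M-V/def2-TZVP//B3LYP-D3(BJ)/def2-SVP in the gas phase, in electronic energy, between the separate, relaxed molecules of the two sides, and then a reaction energy of -30.6 kcal/mol at ωB97X-D/def2-TZVP//B3LYP-D3(BJ)/def2-SVP in the gas phase, in electronic energy, between the separate, relaxed molecules of the two sides.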